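What can be read off the drawing before any number is asked for? The reactant `Brc1ccc(/[CH:4]=[CH:8]/[O:5][CH2:1][CH:7]=[CH2:6])cc1` holds an oxygen, O5, between two unsaturated arms. On one side stands the vinyl arm, C8 joined to O5 and C4 beyond it, and C4 bears the para-bromophenyl ring. On the other side stands the plain allyl arm, with C1 on the oxygen, then C7, then the methylene end C6. The product `Brc1ccc([C@H:4]([CH2:6][CH:7]=[CH2:1])[CH:8]=[O:5])cc1` is an aldehyde in which C4 carries the aryl ring, the formyl carbon C8 and the allyl chain.

Which bonds must change to get from one drawing to the other? C4-C6 forms. O5-C1 breaks. C8-O5 rises to a double bond, and so does C1-C7. C4-C8 drops to a single bond, and C7-C6 does likewise. The reacting atoms form a ring of six atoms at the transition state, and the shape followed here is the boat.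

What would one say from the structures alone? The forecaster reasoned that a shift of this kind passes through one cyclic arrangement, so it expected a path without an intermediate. The forecaster argued that the aryl group on C4 would support the partial bond to C6, and it thought the lone pairs on O5 would keep the bond to C1 intact for a while, so that the new bond would come first. The forecaster judged that the boat should cost something over the chair, and it assumed that the aryl group would give a slight part of this back. The forecaster inferred that making a carbonyl group from an enol ether should release much energy, so that the transition state would come early.

What has to be fixed before any value can be weighed? For the energies, the level is B3LYP-D3(BJ)/def2-SVP in the gas phase and the energies are given in electronic energy, unless something else is named; a barrier is counted from the minimum at the reactant end of the path. For the bonds, charges are IAO charges and bond orders are Wiberg bond orders in the IAO basis.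

How high is the climb? The path crosses a 29.5 kcal/mol barrier in electronic energy above the minimum at the reactant end of the path at B3LYP-D3(BJ)/def2-SVP in the gas phase. On the same geometries the second method yields a 35.7 kcal/mol barrier in electronic energy above the minimum at the reactant end of the path at ωB97M-V/def2-TZVP//B3LYP-D3(BJ)/def2-SVP in the gas phase. As to the height, the blind forecast of 33.0 kcal/mol for the barrier in electronic energy above the minimum at the reactant end of the path at B3LYP-D3(BJ)/def2-SVP in the gas phase came out 3.5 kcal/mol too high.

Where on the path does the summit stand? In the calculation the transition state lies at 38% of the stretch of the path in which the bonds change. The blind forecast that the transition state would be early does not hold: judged by how far the bond changes have come, the transition state is central.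

How do the carbon-carbon contact and the carbon-oxygen bond stand just past the summit? Look at both lengths and both bond orders there: 51% into the stretch of the path in which the bonds change, the electronic energy at B3LYP-D3(BJ)/def2-SVP in the gas phase stands at 27.7 kcal/mol above the minimum at the reactant end of the path; C4-C6 is 2.32 Å long (bond order 0.40), O5-C1 is 2.18 Å long (0.20).

Which of the two reaches its midpoint where? Here O5-C1 is half changed at 30% of the stretch of the path in which the bonds change, and C4-C6 is half changed at 58% of that stretch. The sequence: the blind forecast that C4-C6 would change before O5-C1 along the path does not hold: along the path C4-C6 lags behind O5-C1.

What is left to ask is how the two bonds look at the product end of the stretch, where the aldehyde is almost drawn: 97% into the stretch of the path in which the bonds change, the electronic energy at B3LYP-D3(BJ)/def2-SVP in the gas phase stands at 3.7 kcal/mol above the minimum at the reactant end of the path; C4-C6 is 1.68 Å long (bond order 0.89), O5-C1 is 2.56 Å long (0.02).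

Does anything interrupt the course between the two ends? On the number of stages, the blind forecast that the path would run in one stage holds: the path runs in one stage.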